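How high is the climb in this exchange, and how do its bonds change: `C[CH2:8][CH:5]=O.[H]/N=[CH:4]/N>>C[CH3:8].[H]/N=[C:4](/N)[CH:5]=O`?

Let us begin with what the drawing itself tells you. C5 is the carbon of the aldehyde group in `C[CH2:8][CH:5]=O`: it bears the doubly bonded oxygen and one hydrogen, and its remaining neighbour is C8, a methylene carbon that carries a methyl group. In `[H]/N=[CH:4]/N`, C4 bears H4 and two nitrogen atoms, one joined by a double bond and the other by a single bond. Now compare the two sides of the arrow. C8-H4 forms and C5-C4 forms. C4-H4 breaks and C8-C5 breaks. The ethyl group on C5 ends up as `C[CH3:8]`, and C5 with its oxygen ends up on C4 in `[H]/N=[C:4](/N)[CH:5]=O`. At the transition state the reacting atoms C4, H4, C8 and C5 form a ring of four atoms.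

Before any number, ask what one would expect from these structures alone. The forecaster argued that nothing in the partners would be polarized enough for a stepwise ionic route. The forecaster reasoned that the exchange would be expensive because a saturated carbon would bridge two partners less readily than a hydrogen. It thought that the formyl group at C5 and the two nitrogen atoms at C4 would not help very much. It reasoned that the bonds broken and formed would be of comparable strength, so that the saddle should sit near the middle of the path. The forecaster expected C4-H4 to stretch ahead of C5-C4 because hydrogen transfer would be the cheaper motion. The forecaster pictured the closure of C5-C4 and the loss of C8-C5 behind the saddle, so that the path would run in two stages through one transition state.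

Now we can walk the path. One convention comes first: energies are given in electronic energy at B3LYP-D3(BJ)/def2-SVP in the gas phase, unless something else is named, and a barrier is counted from the complex of the two partners. For the bonds, by bond order is meant the Wiberg bond order in the IAO basis. Keep your eye on two pairs, the bonds that break and the bonds that form, and read each length beside its bond order. Take the first point on our walk.

1% into the stretch of the path in which the bonds change, the electronic energy at B3LYP-D3(BJ)/def2-SVP in the gas phase stands at 30.4 kcal/mol above the complex of the two partners; C8-H4 is 1.96 Å long (bond order 0.01), C5-C4 is 2.36 Å long (0.05), C4-H4 is 1.10 Å long (0.85), C8-C5 is 1.54 Å long (0.96).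

Where, then, is the top of the climb? The transition state lies at 48% of the stretch of the path in which the bonds change. The blind forecast that the transition state would be central holds: judged by how far the bond changes have come, the transition state is central.

What do the four bonds look like up there? 48% into the stretch of the path in which the bonds change, the electronic energy at B3LYP-D3(BJ)/def2-SVP in the gas phase stands at 84.3 kcal/mol above the complex of the two partners; C8-H4 is 1.48 Å long (bond order 0.21), C5-C4 is 1.90 Å long (0.44), C4-H4 is 1.48 Å long (0.23), C8-C5 is 1.89 Å long (0.51). Compare the two bonds that break. At the transition state, C4-H4 is further along than C8-C5.

How high is this saddle? The climb comes out as an 84.3 kcal/mol barrier in electronic energy above the complex of the two partners at B3LYP-D3(BJ)/def2-SVP in the gas phase. Beside it stands an 85.2 kcal/mol barrier in electronic energy above the complex of the two partners at ωB97M-V/def2-TZVP//B3LYP-D3(BJ)/def2-SVP in the gas phase. On the height, the blind forecast of 66.0 kcal/mol for the barrier in electronic energy above the complex of the two partners at B3LYP-D3(BJ)/def2-SVP in the gas phase lies 18.3 kcal/mol under the calculated value.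

Do the bonds change together or one after the other? Along the path C8-C5 and C5-C4 change together. As for the shape of the path, the blind forecast that the path would run in two stages does not hold: along the path the bonds change in one stage. Turn next to C4-H4 and C5-C4, the two changing bonds at C4. C4-H4 reaches half of its change at 41% of the stretch of the path in which the bonds change, and C5-C4 reaches half of its change at 50% of that stretch. The blind forecast that C4-H4 would change before C5-C4 along the path has the numbers leaning in its favour: they put C4-H4 ahead, though not by enough on every measure for a firm call.

What is there to see on the far side of the saddle? Look at the same four bonds once more, at the last point of our walk.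

99% into the stretch of the path in which the bonds change, the electronic energy at B3LYP-D3(BJ)/def2-SVP in the gas phase stands at 23.1 kcal/mol above the complex of the two partners; C8-H4 is 1.08 Å long (bond order 0.87), C5-C4 is 1.58 Å long (0.90), C4-H4 is 2.13 Å long (0.01), C8-C5 is 2.49 Å long (0.04). The point at 99% of that stretch is not the path's end: its energy stands 20.6 kcal/mol above the minimum at the product end of the path. The whole step comes to a reaction energy of 2.5 kcal/mol in electronic energy between the minima at the two ends of the path at B3LYP-D3(BJ)/def2-SVP in the gas phase.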